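A: The bonds to account for can be read off `CC[C:5]1=[CH:1][CH2:9][S:8](=O)(=O)[C@@H:3]1c1ccccc1>>CC/[C:5]([CH:1]=[CH2:9])=[CH:3]/c1ccccc1.O=[S:8]=O`. C9-S8 and C3-S8 break, C9-C1 rises to a double bond, C5-C3 rises to a double bond, and C1-C5 drops to a single bond.

B: What leaves, and what remains?

A: S8 leaves with its two oxygens, and the five-membered ring of the reactant opens. The phenyl group on C3 and the ethyl group on C5 stay on their carbons.

A: As drawn, from left to right, this step is a cheletropic loss of sulfur dioxide from a 3-sulfolene to a diene.

B: Where was the geometry found?

A: The saddle point and the minima on both sides were optimised at B3LYP-D3(BJ)/def2-SVP in the gas phase. Every other level here is a single point on those geometries.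

B: Then two things are open. How high is the barrier at each level, and how far does each level differ from the geometry's own?

A: Fix the convention first: unless something else is named, an energy here is an electronic energy at B3LYP-D3(BJ)/def2-SVP in the gas phase, and a barrier is counted from the reactant at its lowest located minimum. Let us take the shifts before the barriers.

B: What does the dispersion term do to the barrier?

A: At B3LYP-D3(BJ)/def2-SVP, in electronic energy, the D3(BJ) dispersion term moves the barrier, counted from the reactant at its lowest located minimum, by 0.3 kcal/mol, which counts as about the same.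

B: And the next two levels, one at a time?

A: Taking them in turn, in electronic energy in the gas phase, the change from B3LYP-D3(BJ)/def2-SVP to M06-2X/6-311+G(d,p)//B3LYP-D3(BJ)/def2-SVP raises the barrier, counted from the reactant at its lowest located minimum, by 9.7 kcal/mol. Then, in electronic energy in the gas phase, the change from B3LYP-D3(BJ)/def2-SVP to M06-2X/def2-TZVP//B3LYP-D3(BJ)/def2-SVP raises the barrier, counted from the reactant at its lowest located minimum, by 12.9 kcal/mol.

B: And the remaining two?

A: Again in turn, in electronic energy in the gas phase, the change from B3LYP-D3(BJ)/def2-SVP to ωB97X-D/6-311+G(d,p)//B3LYP-D3(BJ)/def2-SVP raises the barrier, counted from the reactant at its lowest located minimum, by 11.6 kcal/mol. Then, in electronic energy in the gas phase, the change from B3LYP-D3(BJ)/def2-SVP to ωB97X-D/def2-TZVP//B3LYP-D3(BJ)/def2-SVP raises the barrier, counted from the reactant at its lowest located minimum, by 15.9 kcal/mol.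

B: Those are the shifts. What are the barriers themselves, in the same order of levels?

A: For this one saddle point, the barrier in electronic energy above the reactant at its lowest located minimum in the gas phase, always with the saddle point and the minima on both sides as optimised at B3LYP-D3(BJ)/def2-SVP, comes to 20.7 kcal/mol at B3LYP-D3(BJ)/def2-SVP, 21.0 kcal/mol at B3LYP/def2-SVP, 30.3 kcal/mol at M06-2X/6-311+G(d,p), 33.6 kcal/mol at M06-2X/def2-TZVP, 32.2 kcal/mol at ωB97X-D/6-311+G(d,p) and 36.5 kcal/mol at ωB97X-D/def2-TZVP.

B: Does the reaction energy differ from level to level as well? The two sides are the reactant and the pair of the diene `C=C/C(=C\c1ccccc1)CC` and `O=S=O`.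

A: The calculation has a 10.6 kcal/mol reaction energy in electronic energy between the separate, relaxed molecules of the two sides at B3LYP-D3(BJ)/def2-SVP in the gas phase. Beside it stands a 1.1 kcal/mol reaction energy in electronic energy between the separate, relaxed molecules of the two sides at B3LYP/def2-SVP//B3LYP-D3(BJ)/def2-SVP in the gas phase. The next pair is a 15.9 kcal/mol reaction energy in electronic energy between the separate, relaxed molecules of the two sides at M06-2X/6-311+G(d,p)//B3LYP-D3(BJ)/def2-SVP in the gas phase and a 17.8 kcal/mol reaction energy in electronic energy between the separate, relaxed molecules of the two sides at M06-2X/def2-TZVP//B3LYP-D3(BJ)/def2-SVP in the gas phase. The last pair is a 14.7 kcal/mol reaction energy in electronic energy between the separate, relaxed molecules of the two sides at ωB97X-D/6-311+G(d,p)//B3LYP-D3(BJ)/def2-SVP in the gas phase and an 18.4 kcal/mol reaction energy in electronic energy between the separate, relaxed molecules of the two sides at ωB97X-D/def2-TZVP//B3LYP-D3(BJ)/def2-SVP in the gas phase.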